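The reaction `C[N:4]=[N+:5]=[N-:9].COC(C[C:1]#[CH:6])OC>>COC(C[c:1]1[n:9][n:5][n:4](C)[cH:6]1)OC` requires two new bonds, N4-C6 and N9-C1, and no atom is lost from either partner. The step drawn here, read from left to right, is a 1,3-dipolar cycloaddition of an azide to an alkyne. On the left stands methyl azide, a chain of three nitrogens, N4, N5 and N9, drawn with the double bonds N4-N5 and N5-N9, a formal positive charge on N5 and a formal negative charge on N9. Its methyl group sits on N4. The second molecule is a terminal alkyne with the triple bond C6-C1. C6 carries one hydrogen. C1 carries a methylene group, and this methylene is joined to an acetal carbon bearing one hydrogen and two methoxy groups. On the right stands a single molecule, a triazole: a ring of five atoms in the sequence C1, N9, N5, N4, C6, with three adjacent nitrogens and two adjacent carbons. N4-N5, N5-N9 and C6-C1 are all ring bonds there. The formal charges of the azide are gone from the drawing. C6, with its hydrogen, is the ring atom between the two substituted ring atoms N4 and C1. One set of geometries, optimised at B3LYP-D3(BJ)/def2-SVP, serves both levels; all energies are electronic energies in the gas phase; a reaction energy is the difference between the separate, relaxed molecules of the two sides. This step's reaction energy reads -77.1 kcal/mol at B3LYP-D3(BJ)/def2-SVP and -68.8 kcal/mol at B3LYP-D3(BJ)/def2-TZVP: the reaction energy shifts by +8.3 kcal/mol. Over 427 counted steps of this class, shifts run from +7.1 kcal/mol to +9.3 kcal/mol in eight cases of ten, with a median of +8.2 kcal/mol; this step, one of those counted, lies inside that span. As to a further step of the class, the reaction energy at B3LYP-D3(BJ)/def2-TZVP is estimated as the one at B3LYP-D3(BJ)/def2-SVP plus 8.2 kcal/mol, usually to within 1.1 kcal/mol, that span's farthest reach from its median; that margin is on the change of level alone. Applied to this step, the rule turns -77.1 kcal/mol into -68.9 kcal/mol (plus 8.2 kcal/mol), against -68.8 kcal/mol at B3LYP-D3(BJ)/def2-TZVP, 0.1 kcal/mol away, inside the margin.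

How often such an estimate holds was counted on some computed cases of the class; for further cases it may hold less often.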